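Which bonds have to be made and broken in `Clc1ccccc1[N:7]=[N+:2]=[N-:1].CS(=O)(=O)[C:5]#[N:9]>>CS(=O)(=O)[c:5]1[n:7](-c2ccccc2Cl)[n:2][n:1][n:9]1`, and how high is the barrier of this step?

The step drawn here, read from left to right, is a 1,3-dipolar cycloaddition of an organic azide to a cyano group.

Two bonds have to be made: N7-C5 and N1-N9. No bond is drawn as breaking outright; C5-N9 is a triple bond in the cyano group and a ring bond in the product.

Let us take the two molecules in turn. The azide `[N-:1]=[N+:2]=[N:7]c1ccccc1Cl` is a chain of three nitrogens, N7, N2 and N1, and N7 is bonded to a benzene ring. That ring carries a chlorine atom on the carbon next to the one that holds N7. The drawing places a formal positive charge on N2 and a formal negative charge on N1. The second reactant, `CS(=O)(=O)[C:5]#[N:9]`, is methanesulfonyl cyanide. Its cyano carbon C5 is bonded directly to sulfur, and that sulfur carries two oxygens and a methyl group. N9 bears nothing beyond its bond to C5.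

N7 and N1 are the two ends of the azide chain, and C5 and N9 are the two ends of the cyano group. The new ring in `CS(=O)(=O)[c:5]1[n:9][n:1][n:2][n:7]1-c1ccccc1Cl` has five members, C5, N7, N2, N1 and N9: four nitrogens and one carbon, a tetrazole. C5 now bears the sulfonyl group, N7 bears the chlorinated benzene ring, and the drawing has no formal charges left.

In this class two molecules meet at the saddle point; level, geometries and harmonic frequencies: B3LYP-D3(BJ)/def2-SVP, gas phase; both barriers count from the separated molecules. At absolute zero the vibrations still hold energy, the zero-point energy; its change up to the saddle point corrects the electronic barrier. This step's barrier goes from 7.1 kcal/mol in electronic energy to 7.9 kcal/mol with zero-point energy: by +0.8 kcal/mol. The corrections of 31 counted steps of the class have a median of +0.9 kcal/mol; four fifths lie from +0.7 kcal/mol to +1.1 kcal/mol; the step told here lies inside that range. With only the electronic barrier of a further step in hand: add 0.9 kcal/mol, keep 0.2 kcal/mol as margin; at least four of five counted steps lay inside. Tried on this step: 7.1 kcal/mol and 0.9 kcal/mol add up to 8.0 kcal/mol; the calculation gives 7.9 kcal/mol: 0.1 kcal/mol off, inside the margin.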